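`CS(=O)(=O)[C:4]([CH:7]=[CH2:1])=[CH2:3].c1coc(C[CH:9]=[O:5])c1`

The methylsulfonyl group sits on C4 of the diene, the carbon that also carries the methylene end C3 and the vinyl group made up of C7 and C1. The other molecule offers an aldehyde group, C9 and O5, and next to C9 stands a methylene group that links it to a furan ring. The reaction as drawn is `CS(=O)(=O)[C:4]([CH:7]=[CH2:1])=[CH2:3].c1coc(C[CH:9]=[O:5])c1>>CS(=O)(=O)[C:4]1=[CH:7][CH2:1][O:5][C@H:9](Cc2ccco2)[CH2:3]1`. The step drawn here, read from left to right, is a hetero-Diels-Alder reaction of a diene with a heterodienophile. Two bonds form, C3-C9 and C1-O5, and they close a six-membered ring of C3, C4, C7, C1, O5 and C9. C4-C7 rises to a double bond. C3-C4 and C7-C1 each drop to a single bond, and C9-O5 drops to a single bond as well. The methylsulfonyl group stays on C4, and C9 becomes a stereocentre that bears the methylene group with the furan ring.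

The saddle point and the minima on both sides were optimised at B3LYP-D3(BJ)/def2-SVP. At the saddle point the reacting atoms form a ring of six atoms, and its shape is exo. B3LYP/6-31G(d) and PBE0-D3(BJ)/def2-SVP enter as single points on those geometries. What does each change of level do to the barrier? How high is the barrier at each of the three levels? Unless the sentence names something else, read every energy as electronic energy at B3LYP-D3(BJ)/def2-SVP in the gas phase and every barrier as measured from the separated molecules. Starting with the first of the single points, going from B3LYP-D3(BJ)/def2-SVP to B3LYP/6-31G(d)//B3LYP-D3(BJ)/def2-SVP, in electronic energy in the gas phase, raises the barrier, counted from the separated molecules, by 7.1 kcal/mol. With the other single point, going from B3LYP-D3(BJ)/def2-SVP to PBE0-D3(BJ)/def2-SVP//B3LYP-D3(BJ)/def2-SVP, in electronic energy in the gas phase, lowers the barrier, counted from the separated molecules, by 1.5 kcal/mol. What remains is the height of the barrier itself. The barrier in electronic energy above the separated molecules in the gas phase, always with the saddle point and the minima on both sides as optimised at B3LYP-D3(BJ)/def2-SVP, comes to 19.1 kcal/mol at B3LYP-D3(BJ)/def2-SVP, 26.2 kcal/mol at B3LYP/6-31G(d) and 17.6 kcal/mol at PBE0-D3(BJ)/def2-SVP.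

The step as a whole, from the two separate reactants to the ring product, has its own number at each level. For the level of the geometries, the calculation yields a reaction energy of -31.6 kcal/mol between the separate, relaxed molecules of the two sides, in electronic energy at B3LYP-D3(BJ)/def2-SVP in the gas phase. The first single point has a reaction energy of -24.4 kcal/mol between the separate, relaxed molecules of the two sides, in electronic energy at B3LYP/6-31G(d)//B3LYP-D3(BJ)/def2-SVP in the gas phase. The second single point has a reaction energy of -40.2 kcal/mol between the separate, relaxed molecules of the two sides, in electronic energy at PBE0-D3(BJ)/def2-SVP//B3LYP-D3(BJ)/def2-SVP in the gas phase.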